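Notes to self on an aryl azide meeting a divinyl ketone. Start with what sits on each reacting atom. In `Clc1cccc([N:3]=[N+:4]=[N-:7])c1` the meta-chlorophenyl ring sits on N3, N4 is the central nitrogen with no group of its own, and N7 is the bare terminal nitrogen. In `C=CC(=O)[CH:2]=[CH2:6]` the carbonyl carbon sits directly on C2, C6 is the methylene end of that double bond, and the far side of the carbonyl holds a second vinyl group that stays as drawn. Each molecule therefore brings one substituted end and one bare end, and there are two ways to line them up. Both ways close a ring of five atoms, three nitrogens and two carbons.

One way is `Clc1cccc([N:3]=[N+:4]=[N-:7])c1.C=CC(=O)[CH:2]=[CH2:6]>>C=CC(=O)[C@H:2]1[N:7]=[N:4][N:3](c2cccc(Cl)c2)[CH2:6]1`, the substituted carbon at terminal nitrogen path. Here N3-C6 and N7-C2 form, giving `C=CC(=O)[C@@H:2]1[CH2:6][N:3](c2cccc(Cl)c2)[N:4]=[N:7]1`, with the carbonyl-bearing C2 bonded to N7. The other way is `Clc1cccc([N:3]=[N+:4]=[N-:7])c1.C=CC(=O)[CH:2]=[CH2:6]>>C=CC(=O)[C@@H:2]1[N:3](c2cccc(Cl)c2)[N:4]=[N:7][CH2:6]1`, the substituted carbon at substituted nitrogen path. Here N3-C2 and N7-C6 form, giving `C=CC(=O)[C@H:2]1[CH2:6][N:7]=[N:4][N:3]1c1cccc(Cl)c1`, with the aryl-bearing N3 and the carbonyl-bearing C2 as neighbours in the ring.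

Which pairing would one pick from the structures alone? The forecaster reasoned that the filled orbital of the azide would meet the empty orbital of the alkene. The forecaster mistakenly expected the largest lobe of that filled orbital on N7; in an azide it lies on the substituted nitrogen, here N3. The forecaster thought that the carbonyl group would polarize the double bond and put the largest lobe of the empty orbital on C6. On that mistaken picture of the azide, matching large lobes would pair N7 with C6 and N3 with C2. On the same picture, the opposite pairing should be mismatched and should cost energy at the transition state. The forecaster expected that the substituted carbon at substituted nitrogen path would have the lower barrier.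

Here the level is ωB97M-V/def2-TZVP//B3LYP-D3(BJ)/def2-SVP in the gas phase, energies are told in electronic energy and a barrier is measured from the separated molecules, save where something else is named. The barriers: the blind forecast that the substituted carbon at substituted nitrogen path would have the lower barrier does not hold: the barrier in electronic energy above the separated molecules at ωB97M-V/def2-TZVP//B3LYP-D3(BJ)/def2-SVP in the gas phase on the substituted carbon at substituted nitrogen path, 15.5 kcal/mol, and that on the substituted carbon at terminal nitrogen path, 15.1 kcal/mol, are about the same.

Next question: how far have the new bonds come at each saddle point? In both transition states the carbonyl group is s-cis to the reacting C2-C6 double bond, and in each the reacting atoms form a ring of five atoms. Bond orders are Wiberg bond orders in the IAO basis, at B3LYP-D3(BJ)/def2-SVP. Take the substituted carbon at terminal nitrogen path, where the new bonds are N3-C6 and N7-C2: N3-C6 has covered 39% of the way to its product bond order at the transition state of the substituted carbon at terminal nitrogen path, and N7-C2 has covered 31% of the way to its product bond order. On average the two forming bonds stand at 35% of their change in bond order.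

Over on the substituted carbon at substituted nitrogen path the new bonds are N3-C2 and N7-C6: N3-C2 has covered 29% of the way to its product bond order at the transition state of the substituted carbon at substituted nitrogen path, and N7-C6 has covered 47% of the way to its product bond order. At the transition state of the substituted carbon at substituted nitrogen path, N3-C2 is less advanced than N7-C6, and on average the two forming bonds stand at 38% of their change in bond order at the transition state of the substituted carbon at substituted nitrogen path.

With both paths walked through, the barrier comparison comes back: the barrier in electronic energy above the separated molecules at ωB97M-V/def2-TZVP//B3LYP-D3(BJ)/def2-SVP in the gas phase of the substituted carbon at terminal nitrogen path and that of the substituted carbon at substituted nitrogen path lie 0.4 kcal/mol apart, which counts as about the same. The substituted carbon at terminal nitrogen path and the substituted carbon at substituted nitrogen path lie too close to name a winner.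

What differs between the two saddle points, then? The balance between the two forming bonds is one place to look: the synchronicity at the transition state of the substituted carbon at terminal nitrogen path, 0.89, is larger than that at the transition state of the substituted carbon at substituted nitrogen path, 0.76. How far the bonds have got overall is the next question, and here the mean share of their change in bond order that the two forming bonds have made at the transition state of the substituted carbon at substituted nitrogen path, 38%, and that at the transition state of the substituted carbon at terminal nitrogen path, 35%, are about the same. For position along the path, the transition state is early in both paths. Going on to the products, the reaction energy in electronic energy between the separate, relaxed molecules of the two sides at ωB97M-V/def2-TZVP//B3LYP-D3(BJ)/def2-SVP in the gas phase on the substituted carbon at substituted nitrogen path, -30.5 kcal/mol, and that on the substituted carbon at terminal nitrogen path, -31.0 kcal/mol, are about the same. Last pair of barriers to write down: the barrier in electronic energy above the separated molecules at B3LYP-D3(BJ)/def2-SVP in the gas phase on the substituted carbon at substituted nitrogen path, 9.3 kcal/mol, and that on the substituted carbon at terminal nitrogen path, 9.3 kcal/mol, are about the same.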